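Problem as set: `C[CH:1]=[CH2:6].[H]/N=[C:2](\N)[N:5](N)N>>[H]/N=[C:2](/N)[CH2:6][CH:1](C)[N:5](N)N`. Propene `[CH2:6]=[CH:1]C` and the amidine-type partner `[H]/N=[C:2](\N)[N:5](N)N` give one molecule, `[H]/N=[C:2](/N)[CH2:6][CH:1](C)[N:5](N)N`. How high is the barrier, and how long are C6-C2, C1-N5 and N5-C2 at the transition state? On the convention: energies are given in electronic energy at B3LYP-D3/TZVP in the gas phase, unless something else is named, and a barrier is counted from the separate reactants, each as the data set optimised it on its own. The saddle point and the energies, at B3LYP-D3/TZVP, come from the RGD1 data set, which assigned the saddle point to this reaction with a trained classifier and reports no path followed from it at a DFT level; ours, on the data set's geometries, are the bond orders and charges, at B3LYP-D3(BJ)/def2-SVP.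

Solution, reading the drawn structures. In the reactants C2 carries an imine nitrogen, an amino group and N5, and N5 itself carries two amino groups. In propene C1 bears the methyl group and C6 is the methylene end. In the product C6 sits between C2 and C1, and N5 is bonded to C1. So C6-C2 forms, C1-N5 forms and N5-C2 breaks. The double bond C1-C6 drops to a single bond. The four reacting atoms C2, N5, C1 and C6 make a ring of four atoms at the transition state. In short, the alkene is inserted into the bond between C2 and N5.

What would one expect before seeing any number? The forecaster reasoned that exchanging a sigma and a pi bond in a ring of four is electronically unfavourable, so the barrier should not be small. It reasoned that the substituents would soften this through polar character. The forecaster pictured C2 becoming an electrophile stabilised by its two nitrogens as its bond to N5 stretched, and it thought that N5 would act as a good nucleophile. The forecaster concluded that the barrier should lie below that of an unassisted four-centre exchange, but that it should lie above that of an allowed pericyclic process. For the geometry the forecaster expected the new carbon-carbon contact to have the length of a typical partly made bond. It expected the breaking bond to be clearly stretched beyond its single-bond value.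

Now the height. The calculation gives a barrier in electronic energy at B3LYP-D3/TZVP in the gas phase (above the separate reactants, each as the data set optimised it on its own) that comes to 65.3 kcal/mol. On the barrier: the blind forecast of 32.0 kcal/mol for the barrier in electronic energy at B3LYP-D3/TZVP in the gas phase (above the separate reactants, each as the data set optimised it on its own) came out 33.3 kcal/mol too low.

What does the other side look like? For the balance of the two sides the calculation gives a reaction energy in electronic energy at B3LYP-D3/TZVP in the gas phase (between the molecules of the two sides, each as the data set optimised it on its own) that comes to -14.9 kcal/mol. The way back then faces an 80.2 kcal/mol reverse barrier in electronic energy at B3LYP-D3/TZVP in the gas phase (above the product as the data set optimised it on its own).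

Next the geometry of the four-membered ring. The calculated saddle point has lengths of 1.80 Å for C6-C2 and 2.06 Å for C1-N5 and 1.65 Å for N5-C2 at the transition state. On the carbon-carbon distance: the forecast of 2.25 Å for C6-C2 came out 0.45 Å too long. On the breaking bond: the forecast of 1.95 Å for N5-C2 came out 0.30 Å too long.

How far has each bond changed in that one picture? A note on definitions: the charges are IAO charges and the bond orders are of Wiberg's kind, in the IAO basis, at B3LYP-D3(BJ)/def2-SVP on the data set's geometries. The calculation finds a C6-C2 bond order of 0.60 at the transition state and an N5-C2 bond order of 0.70, with a C1-N5 bond order of 0.38. As shares of the change: C6-C2 stands at 61% of its change in bond order, C1-N5 stands at 40% of its change in bond order, and N5-C2 stands at 35% of its change in bond order. For the alkene bond the calculation gives a C1-C6 bond order of 1.25. On the position overall: the saddle point is central.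

Is there charge separation across the ring? The calculation puts 0.35 e on C2 at the transition state and -0.34 e on C6, against -0.06 e on N5 and 0.06 e on C1.

The answer: a barrier of 65.3 kcal/mol in electronic energy at B3LYP-D3/TZVP in the gas phase (above the separate reactants, each as the data set optimised it on its own); C6-C2 at 1.80 Å and C1-N5 at 2.06 Å and N5-C2 at 1.65 Å at the transition state.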